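Let us begin at the reactant end of the path, where every bond still stands as drawn. We have two molecules on the board, `C[Si](C)(C)C[C:7]#[CH:9]` and `C1CO[BH:6]O1`, and the step that joins them is `C[Si](C)(C)C[C:7]#[CH:9].C1CO[BH:6]O1>>C[Si](C)(C)C/[CH:7]=[CH:9]/[B:6]1OCCO1`. As drawn, from left to right, this step is a hydroboration of an alkyne by a free monomeric borane, boron and hydrogen adding to one side over four centres.

Take the alkyne first. C7 and C9 are the two carbons of the triple bond. C9 is the terminal carbon and carries one hydrogen of its own, while C7 carries a methylene group, and that methylene group leads on to a silicon atom with three methyl groups. Now the borane. B6 stands in a five-membered ring with two oxygens and two carbons, and its one remaining bond goes to H6.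

Now we compare the two sides of the arrow. Two bonds form, C9-B6 and C7-H6, and one breaks, B6-H6. On the right, C7 and C9 are joined by a double bond, B6 is bonded to C9 and the former H6 to C7. The ring around B6 and the silicon group are drawn alike on both sides.

For the energies that come, unless something else is named, barriers are counted from the complex of the two partners and given in electronic energy, in the gas phase, at B3LYP-D3(BJ)/def2-SVP. For the bonds, by bond order is meant the Wiberg bond order in the IAO basis, by charge the IAO charge. The path runs in one stage.

We walk it with three bonds in view, and we start with the place of the saddle point. Where does the transition state lie? 46% of the stretch of the path in which the bonds change lies before the transition state. And how do C9-B6, C7-H6 and B6-H6 stand at that place? 46% of the way along the stretch of the path in which the bonds change, the electronic energy at B3LYP-D3(BJ)/def2-SVP in the gas phase lies 34.3 kcal/mol above the complex of the two partners; C9-B6 measures 1.72 Å (bond order 0.59), C7-H6 measures 1.71 Å (0.17), B6-H6 measures 1.27 Å (0.67).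

How high is the climb from the complex to that saddle point? The calculation gives a barrier of 34.3 kcal/mol above the complex of the two partners, in electronic energy at B3LYP-D3(BJ)/def2-SVP in the gas phase. Beside it stands a barrier of 34.8 kcal/mol above the complex of the two partners, in electronic energy at ωB97M-V/def2-TZVP//B3LYP-D3(BJ)/def2-SVP in the gas phase.

How far along are the three bonds at the transition state, counted by their bond orders? At the transition state the three forming and breaking bonds stand, on average, at 35% of their change in bond order; under 40% counts as early and over 60% as late, so it is early; the per cent of the stretch measures something else, the place on the way.

What has become of H6 and its bonds to B6 and C7 at a point beyond the transition state? 76% of the way along the stretch of the path in which the bonds change, the electronic energy at B3LYP-D3(BJ)/def2-SVP in the gas phase lies 5.8 kcal/mol above the complex of the two partners; C9-B6 measures 1.54 Å (bond order 0.92), C7-H6 measures 1.14 Å (0.77), B6-H6 measures 1.66 Å (0.13).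

The point at 76% of that stretch is not the path's end: its energy stands 52.2 kcal/mol above the minimum at the product end of the path. The step carries a reaction energy that comes to -46.4 kcal/mol between the minima at the two ends of the path, in electronic energy at B3LYP-D3(BJ)/def2-SVP in the gas phase.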